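Here is the step, and you are after the bonds that have to be made and broken: `Clc1cc(Cl)c[n:8]c1.CC(C)[C:4](=[O:2])[O:3][OH:9]>>Clc1cc(Cl)c[n+:8]([O-:9])c1.CC(C)[C:4]([OH:2])=[O:3]`. Two bonds form, N8-O9 and H9-O2, and two break, O9-H9 and O9-O3. As drawn, from left to right, this step is an oxidation of a pyridine at nitrogen to its N-oxide by a peracid.

Let us read the drawing. On the left, N8 is a member of a six-membered ring whose carbons carry two chlorine atoms. In the other molecule, O9 is bonded to O3 and H9. Where does O9 end up? On N8, and the drawing gives O9 a formal negative charge and N8 a formal positive one. And H9? It ends up on O2. At the same carbon, C4-O2 drops to a single bond and O3-C4 rises to a double bond, and what you have on the right is a carboxylic acid.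

The saddle point and the minima on both sides were optimised at B3LYP-D3(BJ)/def2-SVP, and every other level here is a single point on those structures. Two questions are open. How high is this saddle point, and what does each other level do to that number? For the energies, here the level is B3LYP-D3(BJ)/def2-SVP in the gas phase, energies are told in electronic energy and a barrier is measured from the separated molecules, save where something else is named.

Begin with the shifts, and start with the dispersion term: at B3LYP-D3(BJ)/def2-SVP, in electronic energy, the D3(BJ) dispersion term lowers the barrier, counted from the separated molecules, by 3.0 kcal/mol. Now change the basis set alone: from B3LYP-D3(BJ)/def2-SVP to B3LYP-D3(BJ)/6-31G(d)//B3LYP-D3(BJ)/def2-SVP the barrier, counted from the separated molecules, moves by 1.0 kcal/mol: the two values count as about the same; both barriers are in electronic energy in the gas phase. Next, take a new functional on the same basis set: from B3LYP-D3(BJ)/def2-SVP to ωB97X-D/def2-SVP//B3LYP-D3(BJ)/def2-SVP the barrier, counted from the separated molecules, rises by 8.8 kcal/mol; both barriers are in electronic energy in the gas phase. Then change functional and basis set at once: from B3LYP-D3(BJ)/def2-SVP to M06-2X/def2-TZVP//B3LYP-D3(BJ)/def2-SVP the barrier, counted from the separated molecules, rises by 14.3 kcal/mol; both barriers are in electronic energy in the gas phase.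

What are the barriers themselves? In the calculation, the saddle point has a 15.8 kcal/mol barrier in electronic energy above the separated molecules at B3LYP-D3(BJ)/def2-SVP in the gas phase. Next comes an 18.8 kcal/mol barrier in electronic energy above the separated molecules at B3LYP/def2-SVP//B3LYP-D3(BJ)/def2-SVP in the gas phase. The basis set change gives a 16.8 kcal/mol barrier in electronic energy above the separated molecules at B3LYP-D3(BJ)/6-31G(d)//B3LYP-D3(BJ)/def2-SVP in the gas phase. The third single point gives a 24.6 kcal/mol barrier in electronic energy above the separated molecules at ωB97X-D/def2-SVP//B3LYP-D3(BJ)/def2-SVP in the gas phase. The last one gives a 30.1 kcal/mol barrier in electronic energy above the separated molecules at M06-2X/def2-TZVP//B3LYP-D3(BJ)/def2-SVP in the gas phase.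

Now look at the two ends of the step, with the same levels in the same order. The products on the right stand at a reaction energy of -22.9 kcal/mol in electronic energy between the separate, relaxed molecules of the two sides at B3LYP-D3(BJ)/def2-SVP in the gas phase. Next comes a reaction energy of -22.6 kcal/mol in electronic energy between the separate, relaxed molecules of the two sides at B3LYP/def2-SVP//B3LYP-D3(BJ)/def2-SVP in the gas phase. After that you have a reaction energy of -19.1 kcal/mol in electronic energy between the separate, relaxed molecules of the two sides at B3LYP-D3(BJ)/6-31G(d)//B3LYP-D3(BJ)/def2-SVP in the gas phase. Then there is a reaction energy of -23.1 kcal/mol in electronic energy between the separate, relaxed molecules of the two sides at ωB97X-D/def2-SVP//B3LYP-D3(BJ)/def2-SVP in the gas phase. The last entry is a reaction energy of -20.7 kcal/mol in electronic energy between the separate, relaxed molecules of the two sides at M06-2X/def2-TZVP//B3LYP-D3(BJ)/def2-SVP in the gas phase.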